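Take your first look with nothing in hand but the drawing: `COC(=O)[CH:9]=[N+:2]=[N-:4].CC(=O)OCC[C:3]#[CH:5]>>COC(=O)[C@H:9]1[N:2]=[N:4][CH:5]=[C:3]1CCOC(C)=O`. The forecaster reasoned that the diazo compound would act as the dipole, with C9 and N4 as its two ends. As drawn, from left to right, this step is a 1,3-dipolar cycloaddition of a diazo compound to an alkyne. To keep the names straight, partner A is `COC(=O)[CH:9]=[N+:2]=[N-:4]`, which bears N2, N4 and C9, and partner B is `[CH:5]#[C:3]CCOC(C)=O`, which bears C3 and C5.

Read the drawing with me. C9 carries the ester group and is joined to N2, and N2 is joined to N4. C3 bears the chain that ends in an acetate group, and C5 is the alkyne carbon that carries a hydrogen. Two bonds form, C9-C3 and N4-C5, and a ring of five atoms closes from C9, N2, N4, C5 and C3.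

What would you do next with only this to go on? The forecaster reasoned that the ester on C9 would weaken the carbon end as a nucleophile. It thought the alkyne, with only an alkyl chain and a remote acetate, would be essentially unactivated. Neither partner should be strongly polarised toward the other, and the barrier above the complex of the two partners should stand above those of activated partners. The forecaster reasoned that the carbon end of the dipole would lead the bond formation. C9-C3 should therefore be clearly shorter than N4-C5 at the transition state. It judged that both bonds would be on their way but still short of their final lengths, so the transition state should lie in the central region of the path.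

So what does the calculation make of this step? Along the path the bonds change in one stage, and the saddle point has a single imaginary frequency of 497i cm-1. How is that motion shared out? Of the stretching of the two forming bonds in the imaginary mode, C9-C3 makes up 58%, and of the stretching of the two forming bonds in the imaginary mode, N4-C5 makes up 42%.

Now the distances. Take C9-C3: the path ends at a C9-C3 distance of 1.50 Å at the product end of the path, and the saddle point has a C9-C3 distance of 2.24 Å at the transition state. The forecast of 2.25 Å for C9-C3 was 0.01 Å too long, which counts as a hit. What about the other new bond? The same path ends at an N4-C5 distance of 1.42 Å at the product end of the path, and the saddle point has an N4-C5 distance of 2.20 Å at the transition state. The forecast of 2.45 Å for N4-C5 was 0.25 Å too long.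

Distances are one measure of progress, and bond orders are another. By bond order is meant the Wiberg bond order in the IAO basis, by charge the IAO charge, at B3LYP-D3(BJ)/def2-SVP. At the saddle point the calculation has a C9-C3 bond order of 0.31 at the transition state and an N4-C5 bond order of 0.32. The bonds of the diazo unit and the alkyne have their say too: you find a C9-N2 bond order of 1.24, a C3-C5 bond order of 2.52 and an N2-N4 bond order of 2.30. How far along is the new pair? C9-C3 stands at 31% of its change in bond order, and N4-C5 stands at 28% of its change in bond order. On average the two forming bonds stand at 30% of their change in bond order. On the look of the saddle point, the blind forecast that the transition state would be central does not hold: this is an early transition state.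

Turn now to the orbitals of the two separate partners. Partner A has the HOMO of partner A at -6.8 eV at B3LYP-D3(BJ)/def2-SVP and the LUMO of partner A at -2.0 eV at B3LYP-D3(BJ)/def2-SVP. Partner B has the HOMO of partner B at -7.6 eV at B3LYP-D3(BJ)/def2-SVP and the LUMO of partner B at 0.1 eV at B3LYP-D3(BJ)/def2-SVP. Which pairing lies closer? The gap from the HOMO of partner A to the LUMO of partner B at B3LYP-D3(BJ)/def2-SVP, 7.0 eV, is larger than the gap from the HOMO of partner B to the LUMO of partner A at B3LYP-D3(BJ)/def2-SVP, 5.5 eV. Has charge moved at the saddle point? Partner A has given up 0.04 e of charge at the transition state, and partner B has taken up 0.04 e of charge at the transition state. Look at one atom by itself, and you find C9 with a charge of -0.29 e at the reactant end of the path and C9 with a charge of -0.18 e at the transition state.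

Now the energies, with one convention for them: unless the sentence names something else, read every energy as electronic energy at ωB97M-V/def2-TZVP on geometries from B3LYP-D3(BJ)/def2-SVP in the gas phase and every barrier as measured from the complex of the two partners. What does it cost to bend the partners into shape? The electronic distortion energy of partner B at B3LYP-D3(BJ)/def2-SVP in the gas phase, 13.5 kcal/mol, is smaller than that of partner A, 22.6 kcal/mol. Against that stands an electronic interaction energy of -22.6 kcal/mol between the two distorted partners at the transition state at B3LYP-D3(BJ)/def2-SVP in the gas phase. From end to end, the calculation gives a reaction energy of -40.6 kcal/mol between the minima at the two ends of the path, in electronic energy at ωB97M-V/def2-TZVP//B3LYP-D3(BJ)/def2-SVP in the gas phase.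

How high is the pass? Start with a barrier of 13.6 kcal/mol above the separated molecules, in electronic energy at B3LYP-D3(BJ)/def2-SVP in the gas phase. Next comes a barrier of 26.5 kcal/mol above the complex of the two partners, in electronic energy at ωB97M-V/def2-TZVP//B3LYP-D3(BJ)/def2-SVP in the gas phase. The blind forecast of 22.0 kcal/mol for the barrier in electronic energy above the complex of the two partners at ωB97M-V/def2-TZVP//B3LYP-D3(BJ)/def2-SVP in the gas phase was 4.5 kcal/mol too low.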